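Start with what you can read off the board. You have two molecules, `O=[C:7]=[CH:2]F` and `[O:4]=[CH:8]c1ccccc1Cl`. In the first, C7 is doubly bonded to an oxygen and to C2, and C2 carries a fluorine and a hydrogen. In the second, C8 is an aldehyde carbon, doubly bonded to O4, and it carries a benzene ring with a chlorine on the ring carbon right beside the point of attachment. So you have a fluorine on one reacting carbon and a chlorinated ring on another.

What must happen to these two molecules? Look at the product side. It is a lactone with a four-membered ring. The new bond C7-O4 joins the ketene carbon to the aldehyde oxygen, and the new bond C2-C8 joins the other two carbons. C2-C7 drops to a single bond, and C8-O4 drops to a single bond. Written out with its labels, the step to the cis lactone is `O=[C:7]=[CH:2]F.Clc1ccccc1[CH:8]=[O:4]>>O=[C:7]1[C@H:2](F)[C@H:8](c2ccccc2Cl)[O:4]1`, and the step to the trans lactone is `O=[C:7]=[CH:2]F.Clc1ccccc1[CH:8]=[O:4]>>O=[C:7]1[C@@H:2](F)[C@H:8](c2ccccc2Cl)[O:4]1`.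

Where, then, is the fork, if the bonds are the same on both paths? You find it at C2. Compare `O=[C:7]1[O:4][C@@H:8](c2ccccc2Cl)[C@H:2]1F`, the cis lactone, with `O=[C:7]1[O:4][C@@H:8](c2ccccc2Cl)[C@@H:2]1F`, the trans lactone: C8 has the same configuration in both, and C2 has the opposite one. The two paths carry those names from here on.

What would you guess from the structures alone? The forecaster reasoned that fluorine is small and that electrostatics should matter more than repulsion against the aryl ring. The forecaster expected that the negative end of the carbon-fluorine bond would sit near a positive C8 on the cis lactone path. It expected that the trans approach would push fluorine toward the oxygen of the ketene part, a repulsive contact. It argued that a ketene should also lean its substituent in toward the partner. The forecaster expected that the cis lactone path would have the lower barrier. The forecaster also guessed a figure for the gap between the two barriers.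

Energies are given in electronic energy at ωB97M-V/def2-TZVP//B3LYP-D3(BJ)/def2-SVP in the gas phase, unless something else is named, and a barrier is counted from the separated molecules. The blind forecast that the cis lactone path would have the lower barrier does not hold: the barrier in electronic energy above the separated molecules at ωB97M-V/def2-TZVP//B3LYP-D3(BJ)/def2-SVP in the gas phase on the trans lactone path, 10.0 kcal/mol, is lower than that on the cis lactone path, 11.4 kcal/mol. On the size of the gap, the blind forecast of 1.5 kcal/mol for the gap by which the cis lactone path would lie below the other, both barriers taken in electronic energy above the separated molecules at ωB97M-V/def2-TZVP//B3LYP-D3(BJ)/def2-SVP in the gas phase, came out 2.9 kcal/mol too large.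

Now follow the two paths to their transition states, and begin with what they share. Bond orders are Wiberg bond orders in the IAO basis and charges are IAO charges, at B3LYP-D3(BJ)/def2-SVP. The transition state is early in both paths. On the bonds and the ring carbons, the two paths are about the same in the share of its change in bond order that C2-C8 has made, the share of its change in bond order that C7-O4 has made, the charge on C7 and the charge on C8, all at the transition state. Look next at the two lactones: the reaction energy in electronic energy between the separate, relaxed molecules of the two sides at ωB97M-V/def2-TZVP//B3LYP-D3(BJ)/def2-SVP in the gas phase on the trans lactone path, -44.1 kcal/mol, and that on the cis lactone path, -44.2 kcal/mol, are about the same.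

What, then, is the verdict on the two paths? The trans lactone path is favoured over the cis lactone path, of the paths computed: the barrier in electronic energy above the separated molecules at ωB97M-V/def2-TZVP//B3LYP-D3(BJ)/def2-SVP in the gas phase of the cis lactone path lies 1.4 kcal/mol above that of the trans lactone path. Set a second pair of barriers beside those: the barrier in electronic energy above the separated molecules at B3LYP-D3(BJ)/def2-SVP in the gas phase on the trans lactone path, 4.6 kcal/mol, is lower than that on the cis lactone path, 6.5 kcal/mol.

Where do the two transition states differ? Take the reacting atoms one at a time. Begin with the carbon that carries the fluorine: the charge on C2 at the transition state of the cis lactone path, -0.01 e, is more positive than that at the transition state of the trans lactone path, -0.04 e. Then take the oxygen of the aldehyde: the charge on O4 at the transition state of the cis lactone path, -0.40 e, is more negative than that at the transition state of the trans lactone path, -0.34 e.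

And the charge on O4 at the transition state: how does it go with the barrier here?

In this pair the lower barrier in electronic energy above the separated molecules at ωB97M-V/def2-TZVP//B3LYP-D3(BJ)/def2-SVP in the gas phase goes with the less negative charge on O4 at the transition state.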